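`CC[C@]1(C(=O)OC)C[C@@H:7]2[N:5]=[N:1][C@@:3]1(C)[N:9]=[N:2]2`

C3-N9 and N2-C7 are the two bonds that have to break in `CC[C@]1(C(=O)OC)C[C@@H:7]2[N:5]=[N:1][C@@:3]1(C)[N:9]=[N:2]2>>CC[C@]1(C(=O)OC)C[CH:7]=[N:5][N:1]=[C:3]1C.[N:2]#[N:9]`; none has to be made, and the remaining changes are changes of bond order. As drawn, from left to right, this step is a retro-Diels-Alder loss of dinitrogen from the bicyclic adduct of an azine and an alkene.

The reactant is a bicyclic framework of eight atoms, four of them nitrogen, with C3 and C7 as its bridgeheads. Three bridges of two atoms each join these carbons. In the first, N1 is double-bonded to N5, with N1 attached to C3 and N5 attached to C7. In the second, N9 is double-bonded to N2, with N9 attached to C3 and N2 attached to C7. The third is a carbon bridge: its methylene end is attached to C7 and its quaternary carbon to C3. Each of the three six-membered rings of the framework contains both bridgeheads. C3 carries a methyl group as its fourth substituent, and C7 carries one hydrogen. The quaternary carbon bears an ethyl group and a methyl ester group, and no formal charge is drawn anywhere in the molecule.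

C3-N9 breaks and N2-C7 breaks, which releases N9 and N2 from the framework as dinitrogen, and N9-N2 rises to a triple bond. The other product, `CC[C@]1(C(=O)OC)C[CH:7]=[N:5][N:1]=[C:3]1C`, is a monocyclic six-membered ring of C3, N1, N5, C7 and the two carbons of the carbon bridge. What is new in it is the pair of double bonds C3-N1 and C7-N5, joined by N5-N1, now a single bond; C3 retains its methyl group and C7 its hydrogen. C3 and C7 are stereocentres in the reactant and are no longer stereocentres in this product, whereas the quaternary carbon remains one.

Counted from the reactant at its lowest located minimum; in this class one molecule passes through the saddle point; all at B3LYP-D3(BJ)/def2-SVP, geometries and harmonic frequencies too, as an ideal gas at 298.15 K and 1 atm. The Gibbs free energy of activation is the electronic barrier plus the changes in zero-point energy and thermal enthalpy, plus the entropy term, which is minus the temperature times the change in entropy. This reaction's barrier: 9.8 kcal/mol in electronic energy, 7.9 kcal/mol in free energy; the correction is -1.9 kcal/mol. One molecule keeps its translation and nearly all its rotation: the entropy term alone comes to -0.3 kcal/mol. Over 214 counted reactions of the class: a median of -2.2 kcal/mol, -2.4 kcal/mol to -1.9 kcal/mol for four in five; here it lies at the upper end of that range. A margin of 0.3 kcal/mol around the electronic barrier less 2.2 kcal/mol took in at least four in five of these reactions: keep it for a further reaction. What the median correction gives here, 7.6 kcal/mol, misses the computed 7.9 kcal/mol by 0.3 kcal/mol: inside the margin.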